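`C1CC[C@](CC[C@]2(C)Oc3c(cc(OC)[c:5]([O-:3])c3C=C2)OC)(C([C@@H]1C)=C)C.[CH3:8][Br:4]`

Two bonds matter here, O3-C8 and C8-Br4, in `C1CC[C@](CC[C@]2(C)Oc3c(cc(OC)[c:5]([O-:3])c3C=C2)OC)(C([C@@H]1C)=C)C.[CH3:8][Br:4]>>COc1cc(OC)[c:5]([O:3][CH3:8])c2C=C[C@@](CC[C@@]3(C(=C)[C@@H](CCC3)C)C)(C)Oc21.[Br-:4]`

In the substrate, O3 sits on the ring atom C5 and carries the formal negative charge. In the bromomethane, the methyl carbon C8 is bonded to Br4. The new bond O3-C8 forms and C8-Br4 breaks, which leaves bromide on the product side. Everything else in the substrate is drawn alike on both sides.

The step is an SN2 attack on an alkyl halide by an aryloxide.

How high is the saddle point of this step? Does its barrier stay the same number when the kind of energy changes, or when the zero of the count changes?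

Take the height first. Throughout, counting starts at the separated molecules, with gas-phase electronic energy, unless noted. The origin of both geometries and energies is a neural network potential named OrbMol v2. The step has a barrier of 2.9 kcal/mol, in electronic energy, above the separate molecules. The barrier is that of a single initial conformer.

What becomes of this number in another kind of energy? The next kind to look at handles soft vibrations in a special way. In the treatment of low modes after Grimme, each vibration's entropy lies between that of a harmonic oscillator and that of a free rotor, the softer the vibration the closer to the rotor, while zero-point energy and enthalpy stay harmonic. With that treatment this step has a barrier of 15.2 kcal/mol, in free energy (low modes treated after Grimme, at 298 K and 1 atm), above the separate molecules. Free energy instead of electronic energy raises the barrier from the isolated molecules by 12.3 kcal/mol.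

From which zero is the climb counted? Two offer themselves: the two molecules taken apart, and the two partners taken as one associated pair. The second zero gives a barrier of 10.9 kcal/mol, in electronic energy, above the two partners' complex. From the complex of both partners the electronic barrier is 8.0 kcal/mol higher than from the separate molecules. The fourth number for this one saddle point is a barrier of 12.9 kcal/mol, in free energy, above the complex of the two partners. The potential was built to copy ωB97M-V with def2-TZVPD.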